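What does the step `CC[C:8]#[N+:4][N-:6]C.CS(=O)(=O)[C:5]#[N:7]>>CC[c:8]1[n:4][n:6](C)[c:5](S(C)(=O)=O)[n:7]1` build from its two molecules, and which bonds between the labelled atoms are new on the product side?

In `CC[C:8]#[N+:4][N-:6]C`, C8 carries an ethyl group and is triple-bonded to N4, which bears a formal positive charge; N4 is bonded to N6, which bears a formal negative charge and a methyl group. In `CS(=O)(=O)[C:5]#[N:7]`, C5 carries a methylsulfonyl group, attached through sulfur, and is triple-bonded to N7, the terminal nitrogen of the cyano group.

The step drawn here, read from left to right, is a 1,3-dipolar cycloaddition of a nitrile imine to a nitrile.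

C8, N4 and N6 make a chain of three atoms, and its two ends, C8 and N6, are the atoms of this molecule that gain a partner. The product side holds one neutral molecule, `CC[c:8]1[n:7][c:5](S(C)(=O)=O)[n:6](C)[n:4]1`, a triazole. Two bonds form: C8-N7 joins the ethyl-bearing carbon to the cyano nitrogen, and N6-C5 joins the methyl-bearing nitrogen to the sulfonyl-bearing carbon. The new ring has five atoms, in the order C8, N4, N6, C5, N7. No bond between labelled atoms breaks outright. C8-N4 and N7-C5, drawn triple on the reactant side, are ring bonds in the product. The formal charges on N4 and N6 are absent from the drawn product.

The comparison is of electronic energies in the gas phase; by reaction energy is meant the difference between the separate, relaxed molecules of the two sides; both levels are run on one set of geometries, from B3LYP-D3(BJ)/def2-SVP.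

The reaction energy of this step is -98.8 kcal/mol at B3LYP-D3(BJ)/def2-SVP, -88.5 kcal/mol at B3LYP-D3(BJ)/def2-TZVP, a shift of +10.3 kcal/mol.

Over 63 counted steps of this class, the median shift is +9.2 kcal/mol, with eight of ten between +8.1 kcal/mol and +10.5 kcal/mol; this step, one of those counted, lies inside that span.

For a further step in this class, add 9.2 kcal/mol to its reaction energy at B3LYP-D3(BJ)/def2-SVP to estimate the one at B3LYP-D3(BJ)/def2-TZVP; the margin is 1.3 kcal/mol (how far the span above reaches from its median); it is the shift's spread that the margin measures: how near either level comes to the true value is another matter.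

On this step: -98.8 kcal/mol plus 9.2 kcal/mol gives -89.6 kcal/mol, where B3LYP-D3(BJ)/def2-TZVP gives -88.5 kcal/mol, 1.1 kcal/mol away, inside the margin.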